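I start with what is drawn. The ring of `C[c:7]1[n:3][n:8][cH:9][n:11][n:5]1` has six atoms, four of them nitrogen. C7 carries a methyl group. C9 carries only a hydrogen. The other molecule is `[CH2:6]=[CH:10]C1CCC1`. Its C10 carries a cyclobutyl group, and its C6 is a bare methylene end. So C7 and C10 are the two carbons that bear a carbon group. C9 and C6 are the two that bear none.

Next I commit to the bonds. Two bonds form: C7-C10 and C9-C6. That links C7 and C9, opposite corners of the ring, through the two alkene carbons. C10-C6 drops to a single bond. N3-N8 rises to a double bond, and so does N5-N11. C7-N3, C7-N5, N8-C9 and N11-C9 each drop to a single bond.

Now the forecaster, working from these structures alone. It reasoned that the ring would be electron-poor and that the alkene would supply the electrons. It thought the methyl group on C7 would shift the accepting orbital towards C9. Orbital matching should then pair C6 with C9. The forecaster expected C9-C6 to change before C7-C10. It reasoned that the groups on C7 and C10 would delay C7-C10. It expected one transition state and one stage, with the second bond closing beyond the saddle point and no minimum in between. The forecaster argued that the poor electronic match and the groups on C7 and C10 would elevate the barrier. It expected an early transition state because the reaction should be strongly exothermic.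

Now I follow the path from the reactant end. I fix the terms for what comes: energies are given in electronic energy at B3LYP-D3(BJ)/def2-SVP in the gas phase, unless something else is named, and a barrier is counted from the complex of the two partners. For the bonds, bond orders are Wiberg bond orders in the IAO basis. I watch C7-C10 and C9-C6 on the way up, their lengths and their orders. At 26% of the stretch of the path in which the bonds change the electronic energy at B3LYP-D3(BJ)/def2-SVP in the gas phase is 10.8 kcal/mol above the complex of the two partners, with C7-C10 at 2.52 Å (bond order 0.11), C9-C6 at 2.38 Å (0.14).

Where does the top of the climb stand? The transition state lies at 53% of the stretch of the path in which the bonds change. I take the height there: the climb comes out as a barrier of 15.6 kcal/mol in electronic energy above the complex of the two partners at B3LYP-D3(BJ)/def2-SVP in the gas phase. Beside it stands a barrier of 17.9 kcal/mol in electronic energy above the complex of the two partners at ωB97M-V/def2-TZVP//B3LYP-D3(BJ)/def2-SVP in the gas phase. On the height, the blind forecast of 20.0 kcal/mol for the barrier in electronic energy above the complex of the two partners at B3LYP-D3(BJ)/def2-SVP in the gas phase came out 4.4 kcal/mol too high. The blind forecast that the transition state would be early holds: judged by how far the bond changes have come, the transition state is early.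

Now I pass the top and look at the same two bonds again. At 77% of the stretch of the path in which the bonds change the electronic energy at B3LYP-D3(BJ)/def2-SVP in the gas phase is 6.2 kcal/mol above the complex of the two partners, with C7-C10 at 2.03 Å (bond order 0.61), C9-C6 at 1.76 Å (0.77).

Do they change together or one after the other? I take each bond in turn. C9-C6 reaches half of its change at 57% of the stretch of the path in which the bonds change. C7-C10 reaches half of its change at 65% of that stretch. As for the sequence, the blind forecast that C9-C6 would change before C7-C10 along the path has the numbers leaning in its favour: they put C9-C6 ahead, though not by enough on every measure for a firm call. And the profile as a whole: the forecast that the path would run in one stage holds: the path has a single stage.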